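`[N:4]1([CH:9]2[CH2:1][CH2:5][N:3]([CH2:2][CH2:8]2)[C:7](=[O:6])C(=O)CS(c2cc3c(cc2)cc(cc3)Cl)(=O)=O)C(=O)n2c(C1)cnc2C`

Start at the chlorine on the naphthalene and walk along the chain. The naphthalene carries a sulfonyl group, which leads through a methylene to a ketone, and the ketone sits directly on the amide carbon C7, with O6 on it. C7 is bonded to N3, the nitrogen of a piperidine ring, and that ring, C1-C5-N3-C2-C8-C9, is the moving part. No bond forms or breaks: this is a piperidine ring moving out of its chair. Opposite N3, C9 carries N4, a urea nitrogen whose ring is fused to a methylimidazole. In the chair, N4 on C9 is equatorial. OrbMol v2 (a neural network potential) produced the structures and energies.

Before seeing any number, the forecaster treated this as the familiar motion of a saturated ring, with a moderately high barrier through a half-chair-like region and a twist form well above the chair. The amide-flattened N3 had little torsional preference around its ring bonds and already leaned toward the geometry of the transition region, which placed both barrier and endpoint a little below the all-carbon values. Strain between the acyl group and the hydrogens on C2 and C5 could ease in the twist form, and that narrowed the gap further. The forecaster saw no severe penalty for the urea nitrogen, which could take a pseudo-equatorial seat, though lost staggering against C1 and C8 and mild contact with ring hydrogens added a small cost. The bicyclic urea could rotate to adapt, and the sulfonyl and chloronaphthyl chain was left to follow along, with little dispersion help across the ring. On those grounds the forecaster committed to one figure for the barrier and one for the endpoint.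

Now the calculation. The two minima are a chair and a twist-boat. The ring's puckering amplitude is 0.56 Å in the chair, 0.56 Å at the top and 0.76 Å in the twist-boat. Keep an eye on the amide as well. At the top the twist about N3-C7 (zero when flat) comes to about 10°. Values are gas-phase electronic energy, counted from the first minimum. The ring makes a climb of 7.7 kcal/mol to the saddle point. The path was traced from a single initial conformer. On the barrier the forecaster gave 9.0 kcal/mol, which is 1.3 kcal/mol too high. The potential approximates ωB97M-V/def2-TZVPD. Counted from the start, the final form is 2.4 kcal/mol higher. The ring then faces a return barrier of 5.3 kcal/mol. For end minus start the guess was 4.6 kcal/mol, 2.2 kcal/mol too high. Other ways out of this chair, and the other chair, were not computed.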